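The bonds to be made and changed are read off the labelled reaction `CC(=O)[C:3]#[N+:4][O-:9].FC(F)(F)[C:6]#[CH:2]>>CC(=O)[c:3]1[n:4][o:9][c:6](C(F)(F)F)[cH:2]1`. As drawn, from left to right, this step is a 1,3-dipolar cycloaddition of a nitrile oxide to an alkyne. Two bonds form, C3-C2 and O9-C6, and every atom of the two reactants stands in the product. The nitrile oxide `CC(=O)[C:3]#[N+:4][O-:9]` offers a chain of three reacting atoms: C3 is triply bonded to N4, and N4 is singly bonded to O9. As drawn, N4 carries a formal positive charge and O9 a formal negative charge. C3 bears an acetyl group, attached through its carbonyl carbon; none of the atoms of that group is labelled, and none of its bonds is among those that change. The alkyne `[CH:2]#[C:6]C(F)(F)F` offers two reacting atoms, C2 and C6, joined by a triple bond. C2 is the terminal carbon and bears a hydrogen, while C6 bears the trifluoromethyl group. The reaction as drawn pairs the ends of the two molecules in this way: C3 meets C2, the carbon with the hydrogen, and O9 meets C6, the carbon with the trifluoromethyl group. The product `CC(=O)[c:3]1[cH:2][c:6](C(F)(F)F)[o:9][n:4]1` holds a new five-membered ring of C3, N4, O9, C6 and C2, drawn free of formal charges. C3-N4 and C2-C6, each a triple bond in its reactant, are now bonds of that ring, and N4 and O9 are neighbours in it. The ring carries the acetyl group on C3, the trifluoromethyl group on C6 and a hydrogen on C2. Electronic energies in the gas phase, barriers from the separated molecules; both levels on geometries from B3LYP-D3(BJ)/def2-SVP. Between B3LYP-D3(BJ)/def2-SVP and ωB97M-V/def2-TZVP this step's barrier moves by +4.4 kcal/mol: from 5.0 kcal/mol to 9.4 kcal/mol. Its class, 107 steps computed alike, has a median of +4.4 kcal/mol for that change, with eight of ten from +3.4 kcal/mol to +6.1 kcal/mol: this step lies inside that span. Add the class's median to a barrier at B3LYP-D3(BJ)/def2-SVP: in eight of ten or more of these steps the sum lay within 1.7 kcal/mol of the barrier at ωB97M-V/def2-TZVP; on a next step of the class allow for as much. Tried on this step: 9.4 kcal/mol expected, 9.4 kcal/mol found at ωB97M-V/def2-TZVP: off by 0.0 kcal/mol, inside the allowance.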